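`N#[C:5]/[C:4](N)=[CH:12]\[OH:3]` is the starting structure of the first reaction, and `C#[C:9][C:10](=O)CC[CH:11]=O` is that of the second reaction. The structure of the first reaction is a small substituted alkene, and its double bond joins C4 and C12. C4 carries an amino group and a cyano group whose carbon is C5. C12 carries the hydroxyl oxygen O3 and a hydrogen. Hydrogens sit on the amino nitrogen, on C12 and on O3, and nowhere else. The structure of the second reaction is an open chain with a carbonyl group at each of two separated positions. Read from the alkyne, a triple bond joins a terminal carbon to C9, C9 is bonded to the ketone carbon C10, two methylene groups lead on from C10, and the chain ends in the aldehyde carbon C11, which carries H11. Hydrogens sit on the terminal alkyne carbon, on the two methylene groups and, as H11, on C11.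

The first reaction as a whole is drawn as `N#[C:5]/[C:4](N)=[CH:12]\[OH:3]>>N[C:4]#[CH:12].N#[C:5][OH:3]`. Here C4-C5 breaks, C12-O3 breaks, and O3-C5 forms. The cyano group leaves C4 and the hydroxyl group leaves C12, and the two remain joined through the new bond between C5 and O3. C4 starts with bonds to C5, to the amino nitrogen and to C12, and it ends with the amino nitrogen and C12 alone. C12 keeps its hydrogen, and O3 keeps the hydrogen it started with. C4-C12 is drawn as a double bond in the starting structure and as a triple bond in the product. On the product side stand an alkyne with the amino group on C4, and the cyano group with O3 on its carbon. What is there at the end that was absent at the start is a carbon-carbon triple bond and a bond from oxygen to the cyano carbon. At the transition state the reacting atoms form a ring of four atoms, namely C4, C5, O3 and C12.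

The second reaction as a whole is drawn as `C#[C:9][C:10](=O)CC[CH:11]=O>>O=[C:11]1CC[C:10]1=O.C#[CH:9]`. Here C11-H11 breaks and C10-C9 breaks, while C9-H11 forms and C11-C10 forms. H11 moves from the aldehyde carbon to C9, and the alkyne unit leaves the ketone carbon C10. The new bond between C10 and C11 closes the chain into a ring of four carbons, made up of C10, C11 and the two methylene carbons. Both carbonyl groups survive, and they now stand on neighbouring ring carbons. The alkyne unit, capped by H11, ends as ethyne, and its triple bond is drawn on both sides of the reaction. At the transition state the reacting atoms again form a ring of four atoms, here H11, C9, C10 and C11.

The two drawings share a outline of change. In each, two bonds break, and one of them is a carbon-carbon single bond to an sp-type carbon of a triple-bonded group. In each, an atom crosses from one position of the reacting ring to another: an oxygen in the first reaction, a hydrogen in the second reaction. The drawings part in much else. One new bond forms in the first reaction and two in the second reaction. A new ring appears in the second reaction alone, and a new triple bond in the first reaction alone. Nitrogen stands in the first reaction and is absent from the second reaction.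

On the pairing of the two, in the second reaction a hydrogen is among the atoms whose bonds form or break, in the first reaction none is; both start from one molecule and end as more than one; the two are paired because their electronic barriers lie within 5.0 kcal/mol, their heavy atoms within three, they share no molecule and are not of one class.

Each barrier is counted from the minimum at the reactant end of the path; all stand at ωB97M-V/def2-TZVP on geometries from B3LYP-D3(BJ)/def2-SVP in the gas phase. Temperature 298.15 K; zero-point and thermal terms from a frequency calculation at B3LYP-D3(BJ)/def2-SVP. For the first reaction, in kcal/mol: 89.8 in electronic energy, 86.8 with zero-point energy, 86.6 as an enthalpy, 87.3 as a free energy (harmonic, 1 atm), 87.3 as a free energy (low modes after Grimme, 1 M). The barrier of the second reaction, kind by kind, in kcal/mol: 92.1 (electronic energy), 87.3 (with zero-point energy), 87.3 (enthalpy), 88.0 (free energy, harmonic, 1 atm), 87.5 (free energy, low modes after Grimme, 1 M). Moving the standard state from 1 atm to 1 M leaves both free-energy barriers as they are: in each reaction one species goes in and one saddle point comes out. The low modes' treatment after Grimme moves the first reaction's barrier by 0.0 and the second's by -0.5 kcal/mol in the last step, apart from the standard state.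

The second reaction's barrier is the higher by 2.3 kcal/mol in electronic energy; in free energy (low modes after Grimme, 1 M) no more than 1.0 kcal/mol lies between the two. Step by step, the first reaction's barrier less the second's changes by +1.8 with zero-point energy, by -0.2 on the way to enthalpy, by 0.0 on the way to free energy and by +0.5 kcal/mol in the last step: together +2.1 kcal/mol, from -2.3 kcal/mol in electronic energy to -0.2 kcal/mol in free energy (low modes after Grimme, 1 M); a plus raises the first reaction's barrier against the second's. No other step moves the gap as far as zero-point energy does; in 81 of every 100 pairs of this kind (a hydrogen at the changing bonds in one reaction alone; both from one molecule to more than one) chosen as this one is, computed alike, in which one step leads at all, the same step leads. With zero-point energy the second reaction's barrier changes by -4.8 and the first reaction's by -3.0 kcal/mol: the lower step is the second reaction's.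

C11-H11 sits at the aldehyde end of the chain in the second reaction, where H11 is the hydrogen on the carbonyl carbon C11. Counted off the drawings, the first reaction has four bonds to hydrogen at its start and the second six. The first reaction has four modes above 2,500 cm-1 in the reactant and four at the saddle point; the second has six and five; in both the first count equals the number of bonds to hydrogen atoms; in the second reaction one bond to hydrogen breaks, C11-H11, and one such mode is missing at the saddle point; in the first reaction none breaks and none is missing. The modes above 2,500 cm-1 move the first reaction's barrier by +0.3 and the second's by -3.9 kcal/mol: the second reaction's part is the lower; all other modes together move the first's by -3.3 and the second's by -0.9 kcal/mol. The zero-point step is the lower where a hydrogen is among the atoms whose bonds form or break, as in 82 of 100 pairs of this kind; here every pair of the kind is counted, whichever step leads, and only the two zero-point steps are compared. In the second reaction one stretch of a bond to hydrogen, a mode above 2,500 cm-1, is there in the reactant and not at the saddle point: that of the bond that breaks; its zero-point energy comes off the barrier; all other modes together close again 2.4 kcal/mol of the gap of 4.2 kcal/mol that the modes above 2,500 cm-1 put between the two zero-point steps.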